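`O=[C:8]=[C:2](Cl)Cl.CC(C)(c1ccoc1)[C:9]#[CH:1]>>CC(C)(c1ccoc1)[C:9]1=[CH:1][C:2](Cl)(Cl)[C:8]1=O`

`O=[C:8]=[C:2](Cl)Cl.CCC(=O)C(C)(C)[C:9]#[CH:1]>>CCC(=O)C(C)(C)[C:9]1=[CH:1][C:2](Cl)(Cl)[C:8]1=O`

Read from left to right, both reactions drawn here are of one class: each is a [2+2] cycloaddition of a ketene with an alkyne to a cyclobutenone.

The single change between the two structures is one group on the alkyne: a 3-furyl ring in the 3-furyl member, a propanoyl group in the propanoyl member. The 3-furyl ring has four carbons and one oxygen, and it is attached through a ring carbon that is not bonded to that oxygen. The propanoyl group is attached through its carbonyl carbon, which also carries an ethyl group. In both members, the changed group stands on an unlabelled carbon that also holds two methyl groups. That carbon is bonded to C9, and it neither makes nor breaks a bond, so the changed group sits further off from the reacting atoms, one atom removed from C9. The alkyne is terminal: C1 carries the hydrogen. The partner in both members is dichloroketene, with the oxygen on C8 and both chlorines on C2. Two bonds form, C2-C1 and C8-C9, and none breaks. C2-C8, double in the ketene, drops to a single bond. C9-C1, triple in the alkyne, drops to a double bond. Each product is a cyclobutenone, a ring of four carbons. In that ring, C8 holds the ketone oxygen, C2 holds the two chlorines, and C9 still holds the side chain with the changed group.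

The level and the medium stay the same throughout: B3LYP-D3(BJ)/def2-SVP, in the gas phase; two barriers that lie 1.0 kcal/mol or less apart count as too close to call; the zero of both barriers is the separated molecules; one set of geometries, from B3LYP-D3(BJ)/def2-SVP, serves both kinds of energy, and the harmonic frequencies come from there too; the free energies are for 298.15 K, each molecule taken as an ideal gas at 1 atm; two freely moving molecules have become one body at the saddle point, which trades translation and rotation for vibration, and the free energy counts this trade where the electronic energy does not.

In electronic energy one finds a barrier of 8.8 kcal/mol for the 3-furyl member and of 9.6 kcal/mol for the propanoyl member; with 0.8 kcal/mol between the two, the barriers are too close to call.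

In free energy, the 3-furyl member has a barrier of 21.4 kcal/mol and the propanoyl member one of 22.9 kcal/mol, a gap of 1.5 kcal/mol with the 3-furyl member as the lower.

With the change of the kind of energy the 3-furyl member's barrier moves by +12.6 kcal/mol and the propanoyl member's by +13.3 kcal/mol; the gap between the two, counted as the propanoyl member's barrier less the 3-furyl member's, changes from +0.8 kcal/mol to +1.5 kcal/mol, by 0.7 kcal/mol.

Over 73 counted pairs, made of 68 reactions of this class, a gap moves by 0.9 kcal/mol in the median where a barrier moves by 11.6 kcal/mol (sizes alone), and by 1.9 kcal/mol or less in eight pairs of ten; taken over the 62 pairs whose gap is called in electronic energy: the same order in free energy in 56, the other order in none, too close to call in 6; the class's count takes in this pair too.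

For a further pair of this class, the gap in free energy is estimated as the gap in electronic energy, plus or minus 1.9 kcal/mol in eight cases of ten; a single barrier is another matter: its median move, 11.6 kcal/mol, is at least twice the gap's, 0.9 kcal/mol; none of these numbers says how accurate the harmonic treatment is.

With 0.7 kcal/mol, the move of this pair's gap lies within the allowance of 1.9 kcal/mol; and an order that cannot be called in electronic energy is called in free energy: the lower barrier is the 3-furyl member's.

How often such an estimate holds was counted on some computed cases of the class; for further cases it may hold less often.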